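`C[C@:4]1(C2OCCO2)[CH2:8][CH:9]=[N:3]1`

Start with the bonds C8-C4, C8-C9, N3-C4 and C9-N3 in `C[C@:4]1(C2OCCO2)[CH2:8][CH:9]=[N:3]1>>C/[C:4](C1OCCO1)=[N:3]/[CH:9]=[CH2:8]`. C8-C4 breaks. C8-C9 rises to a double bond. N3-C4 rises to a double bond. C9-N3 drops to a single bond. The reactant holds a ring of four atoms; the product holds an open chain in its place. C4 carries the methyl group and the ring with two oxygen atoms on both sides of the arrow, and those groups take part in none of the drawn bond changes. Hydrogens stay where they are drawn: C8 has two on both sides, and C9 has one. The stereocentre drawn at C4 is gone in the product.

As drawn, from left to right, this step is a four-electron ring opening of a 1-azetine.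

What has to be known next? How high is the saddle point above the reactant? Is that height one number, or does it depend on how it is worked out? Does a surrounding continuum change it? And where does the path end?

A height means something only with its convention: the level is ωB97M-V/def2-TZVP//B3LYP-D3(BJ)/def2-SVP in the gas phase, the energies are given in electronic energy and a barrier is counted from the reactant at its lowest located minimum, unless something else is named. For the saddle point of this step, the calculation gives a 36.8 kcal/mol barrier in electronic energy above the reactant at its lowest located minimum at ωB97M-V/def2-TZVP//B3LYP-D3(BJ)/def2-SVP in the gas phase.

Can one number stand for that saddle point? A sceptic asks next what other methods give on identical geometries. Level after level on the same structures (the saddle point and the minima on both sides, from B3LYP-D3(BJ)/def2-SVP), the barrier in electronic energy above the reactant at its lowest located minimum in the gas phase reads 34.6 kcal/mol at B3LYP-D3(BJ)/def2-SVP, 32.0 kcal/mol at B3LYP-D3(BJ)/def2-TZVP, 39.8 kcal/mol at ωB97X-D/def2-SVP and 36.8 kcal/mol at ωB97M-V/def2-TZVP. One shift to check is this: from B3LYP-D3(BJ)/def2-SVP to B3LYP-D3(BJ)/def2-TZVP//B3LYP-D3(BJ)/def2-SVP the barrier, counted from the reactant at its lowest located minimum, falls by 2.6 kcal/mol; both barriers are in electronic energy in the gas phase. Another shift starts from the same value: from B3LYP-D3(BJ)/def2-SVP to ωB97X-D/def2-SVP//B3LYP-D3(BJ)/def2-SVP the barrier, counted from the reactant at its lowest located minimum, rises by 5.2 kcal/mol; both barriers are in electronic energy in the gas phase.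

That leaves the surroundings. Does a continuum around the molecule move the saddle point relative to the reactant? Four comparisons bear on it, two for each solvent. For the first solvent, going from the gas phase to a conductor-like polarizable continuum model of acetonitrile at B3LYP-D3(BJ)/def2-SVP, in electronic energy, lowers the barrier, counted from the reactant at its lowest located minimum, by 1.1 kcal/mol. Beside that, going from the gas phase to the SMD (solvation model based on density) continuum model of acetonitrile at B3LYP-D3(BJ)/def2-SVP, in electronic energy, moves the barrier, counted from the reactant at its lowest located minimum, by 0.3 kcal/mol: the two values count as about the same. The other solvent comes next: going from the gas phase to a conductor-like polarizable continuum model of toluene at B3LYP-D3(BJ)/def2-SVP, in electronic energy, moves the barrier, counted from the reactant at its lowest located minimum, by 0.6 kcal/mol: the two values count as about the same. Last in the set, going from the gas phase to the SMD (solvation model based on density) continuum model of toluene at B3LYP-D3(BJ)/def2-SVP, in electronic energy, moves the barrier, counted from the reactant at its lowest located minimum, by 0.4 kcal/mol: the two values count as about the same.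

One question remains: what separates the two ends of the path? The step has a reaction energy of -1.9 kcal/mol in electronic energy between the minima at the two ends of the path at ωB97M-V/def2-TZVP//B3LYP-D3(BJ)/def2-SVP in the gas phase. The path shows a reaction energy of -7.1 kcal/mol in electronic energy between the minima at the two ends of the path at B3LYP-D3(BJ)/def2-SVP in the gas phase.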